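Two bonds have to be made in `CC[CH:1]=[N+:4]=[N-:8].CC(C)[C:3]#[C:7]C>>CC[C@H:1]1[N:4]=[N:8][C:3](C(C)C)=[C:7]1C`: C1-C7 and N8-C3. No bond is drawn as broken outright. C1-N4 drops to a single bond, and C7-C3, a triple bond on the left, stands as a double bond on the right. C3 bears the isopropyl group and C7 the methyl group. In the drawn product C7 is joined to C1 and C3 to N8, so a ring closes through N4.

The step drawn here, read from left to right, is a 1,3-dipolar cycloaddition of a diazo compound to an alkyne.

What structure lies between the two sides? A saddle point does, and its geometry and those of the minima on both sides were optimised at B3LYP-D3(BJ)/def2-SVP. At the saddle point the reacting atoms form a ring of five atoms. Every other level here is a single point on those same geometries.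

How high does the step stand above the separated molecules, and how far does that number differ from one level to the next? For all that comes, unless something else is named, an energy here is an electronic energy at B3LYP-D3(BJ)/def2-SVP in the gas phase and a barrier is counted from the separated molecules.

Begin with the shifts, and with the levels whose names stand nearest to the geometry's own. With B3LYP-D3(BJ)/def2-SVP as the reference, B3LYP/6-31G(d)//B3LYP-D3(BJ)/def2-SVP gives a barrier, counted from the separated molecules, that is 6.2 kcal/mol higher, in electronic energy in the gas phase. On the same basis set, with B3LYP-D3(BJ)/def2-SVP as the reference, B3LYP-D3(BJ)/6-31G(d)//B3LYP-D3(BJ)/def2-SVP gives a barrier, counted from the separated molecules, that is 1.5 kcal/mol lower, in electronic energy in the gas phase.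

The remaining three levels leave that family of names. The first of them is a hybrid of another name: with B3LYP-D3(BJ)/def2-SVP as the reference, PBE0-D3(BJ)/def2-TZVP//B3LYP-D3(BJ)/def2-SVP gives a barrier, counted from the separated molecules, that is 1.6 kcal/mol higher, in electronic energy in the gas phase. For the next, with B3LYP-D3(BJ)/def2-SVP as the reference, ωB97M-V/def2-TZVP//B3LYP-D3(BJ)/def2-SVP gives a barrier, counted from the separated molecules, that is 3.3 kcal/mol higher, in electronic energy in the gas phase. For the third, with B3LYP-D3(BJ)/def2-SVP as the reference, ωB97X-D/def2-SVP//B3LYP-D3(BJ)/def2-SVP gives a barrier, counted from the separated molecules, that is 3.2 kcal/mol higher, in electronic energy in the gas phase.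

Now the barriers themselves. Level after level on the same structures (the saddle point and the minima on both sides, from B3LYP-D3(BJ)/def2-SVP), the barrier in electronic energy above the separated molecules in the gas phase reads 13.6 kcal/mol at B3LYP-D3(BJ)/def2-SVP, 19.8 kcal/mol at B3LYP/6-31G(d), 12.1 kcal/mol at B3LYP-D3(BJ)/6-31G(d), 15.2 kcal/mol at PBE0-D3(BJ)/def2-TZVP, 16.9 kcal/mol at ωB97M-V/def2-TZVP and 16.8 kcal/mol at ωB97X-D/def2-SVP.

What lies between the two sides themselves, once the saddle point is left out of the question? The calculation assigns the step a reaction energy of -56.5 kcal/mol between the separate, relaxed molecules of the two sides, in electronic energy at B3LYP-D3(BJ)/def2-SVP in the gas phase. In the same order of levels, the first entry is a reaction energy of -50.6 kcal/mol between the separate, relaxed molecules of the two sides, in electronic energy at B3LYP/6-31G(d)//B3LYP-D3(BJ)/def2-SVP in the gas phase. Next comes a reaction energy of -59.7 kcal/mol between the separate, relaxed molecules of the two sides, in electronic energy at B3LYP-D3(BJ)/6-31G(d)//B3LYP-D3(BJ)/def2-SVP in the gas phase. The following entry is a reaction energy of -60.9 kcal/mol between the separate, relaxed molecules of the two sides, in electronic energy at PBE0-D3(BJ)/def2-TZVP//B3LYP-D3(BJ)/def2-SVP in the gas phase. Then stands a reaction energy of -59.2 kcal/mol between the separate, relaxed molecules of the two sides, in electronic energy at ωB97M-V/def2-TZVP//B3LYP-D3(BJ)/def2-SVP in the gas phase. The row closes with a reaction energy of -62.9 kcal/mol between the separate, relaxed molecules of the two sides, in electronic energy at ωB97X-D/def2-SVP//B3LYP-D3(BJ)/def2-SVP in the gas phase.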